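`C/[C:4]([N:1]=[N+:2]=[N-:7])=[N:3]\c1ccc(-c2cccc(F)c2)cc1`

Read as drawn, C4 carries a methyl group and the azide chain through N1, and a double bond joins it to N3. N3 bears a biaryl group: a phenyl ring linked at its para position to a second ring, which has fluorine at the meta position. N7, the far end of the azide chain, stands three bonds from C4 and carries a formal negative charge. The reaction as drawn is `C/[C:4]([N:1]=[N+:2]=[N-:7])=[N:3]\c1ccc(-c2cccc(F)c2)cc1>>C[c:4]1[n:1][n:2][n:7][n:3]1-c1ccc(-c2cccc(F)c2)cc1`. The step drawn here, read from left to right, is an azide-tetrazole ring closure. In the product, C4, N1, N2, N7 and N3 make up a five-membered ring, with the methyl group on C4 and the biaryl group on N3. The one bond that forms is N3-N7. C4-N1, N3-C4 and N2-N7 stay in place as links of the new ring.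

The saddle point and the minima on both sides were optimised at B3LYP-D3(BJ)/def2-SVP in gas phase, and every other level discussed here is a single point on those geometries. How high is the barrier at the level of the optimisation, and how far does that number differ from level to level? Energies are given in electronic energy at B3LYP-D3(BJ)/def2-SVP in the gas phase, unless something else is named, and a barrier is counted from the minimum at the reactant end of the path. For this ring closure, the calculation finds a 14.2 kcal/mol barrier in electronic energy above the minimum at the reactant end of the path at B3LYP-D3(BJ)/def2-SVP in the gas phase. The two minima are separated by a reaction energy in electronic energy between the minima at the two ends of the path at B3LYP-D3(BJ)/def2-SVP in the gas phase that comes to -11.6 kcal/mol.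

Two other levels share this basis set. The first returns a 14.9 kcal/mol barrier in electronic energy above the minimum at the reactant end of the path at B3LYP/def2-SVP//B3LYP-D3(BJ)/def2-SVP in the gas phase. Its companion figure for the two minima is a reaction energy in electronic energy between the minima at the two ends of the path at B3LYP/def2-SVP//B3LYP-D3(BJ)/def2-SVP in the gas phase that comes to -10.8 kcal/mol. Going from B3LYP-D3(BJ)/def2-SVP to B3LYP/def2-SVP//B3LYP-D3(BJ)/def2-SVP, in electronic energy in the gas phase, moves the barrier, counted from the minimum at the reactant end of the path, by 0.7 kcal/mol, which counts as about the same. The second of the pair yields a 15.8 kcal/mol barrier in electronic energy above the minimum at the reactant end of the path at ωB97X-D/def2-SVP//B3LYP-D3(BJ)/def2-SVP in the gas phase. Beside it stands a reaction energy in electronic energy between the minima at the two ends of the path at ωB97X-D/def2-SVP//B3LYP-D3(BJ)/def2-SVP in the gas phase that comes to -17.0 kcal/mol. Going from B3LYP-D3(BJ)/def2-SVP to ωB97X-D/def2-SVP//B3LYP-D3(BJ)/def2-SVP, in electronic energy in the gas phase, raises the barrier, counted from the minimum at the reactant end of the path, by 1.6 kcal/mol.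

What happens when the basis set is the thing that changes? One such single point gives a 12.2 kcal/mol barrier in electronic energy above the minimum at the reactant end of the path at B3LYP-D3(BJ)/6-31G(d)//B3LYP-D3(BJ)/def2-SVP in the gas phase. For the two minima it gives a reaction energy in electronic energy between the minima at the two ends of the path at B3LYP-D3(BJ)/6-31G(d)//B3LYP-D3(BJ)/def2-SVP in the gas phase that comes to -15.0 kcal/mol. Going from B3LYP-D3(BJ)/def2-SVP to B3LYP-D3(BJ)/6-31G(d)//B3LYP-D3(BJ)/def2-SVP, in electronic energy in the gas phase, lowers the barrier, counted from the minimum at the reactant end of the path, by 2.0 kcal/mol. The remaining single point gives a 14.6 kcal/mol barrier in electronic energy above the minimum at the reactant end of the path at B3LYP-D3(BJ)/def2-TZVP//B3LYP-D3(BJ)/def2-SVP in the gas phase. With it comes a reaction energy in electronic energy between the minima at the two ends of the path at B3LYP-D3(BJ)/def2-TZVP//B3LYP-D3(BJ)/def2-SVP in the gas phase that comes to -10.6 kcal/mol. Going from B3LYP-D3(BJ)/def2-SVP to B3LYP-D3(BJ)/def2-TZVP//B3LYP-D3(BJ)/def2-SVP, in electronic energy in the gas phase, moves the barrier, counted from the minimum at the reactant end of the path, by 0.4 kcal/mol, which counts as about the same. Outside that comparison, ωB97M-V/def2-TZVP, which benchmarks usually find more accurate, gives this step a reaction energy of -17.9 kcal/mol on the same geometries.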